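`CC1(CC#N)CC[C:9](=[O+:1][O-:4])[CH2:7]C1`

You have two bonds to settle, H7-O4 and H7-C7: which one is made, and which one is broken? Read them off the drawn reaction: `CC1(CC#N)CC[C:9](=[O+:1][O-:4])[CH2:7]C1>>C[C@]1(CC#N)CC[C:9]([O:1][OH:4])=[CH:7]C1`.

As drawn, from left to right, this step is a 1,4-shift of a hydrogen from the syn alkyl group of a carbonyl oxide to its end oxygen.

What is the reactant? It is a six-membered carbon ring in which one ring carbon, C9, is doubly bonded to O1, and O1 carries O4 as its end oxygen. O1 has the formal positive charge, O4 the formal negative charge. Where does H7 sit? On C7, a ring methylene carbon directly bonded to C9. Across the ring from C9 stands a quaternary carbon with a methyl group and a cyanomethyl group.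

Now the changes. H7-C7 breaks and H7-O4 forms. C7-C9 rises to a double bond, and C9-O1 drops to a single bond. What is new in the product? A hydroperoxide group on C9, with the former H7 now on O4, and a ring double bond at C7, which bears one hydrogen; the formal charges are gone.

In this class one molecule passes through the saddle point; level, geometries and harmonic frequencies: B3LYP-D3(BJ)/def2-SVP, gas phase; both barriers count from the reactant at its lowest located minimum. Zero-point energy is what a molecule's vibrations keep at absolute zero; a barrier takes in its change from starting point to saddle point. This step's barrier is 14.3 kcal/mol in electronic energy and 11.7 kcal/mol with zero-point energy: a correction of -2.6 kcal/mol. Among 63 steps of this class the correction runs from -3.1 kcal/mol to -2.4 kcal/mol in four cases of five, with -2.7 kcal/mol as its median; the step told here lies inside that range. An estimate for a further step of the class: its electronic barrier with 2.7 kcal/mol taken off, give or take 0.4 kcal/mol; at least four counted steps in five bear that out. On this step the rule predicts 11.6 kcal/mol, the calculation finds 11.7 kcal/mol, 0.1 kcal/mol away, inside the margin.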